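At the reactant end of the path sits `CS[C@@]1(C)C[C@H:4]2[CH:9]=[N:5][C@:8]1(C)[N:2]=[N:1]2`, a bridged bicycle, and for a synthetic chemist it is an easy cage to read. C4 and C8 are the two bridgeheads, and three bridges of two atoms each join them. One bridge is N1 and N2, with a double bond between the two nitrogens. One is C9 and N5, again with a double bond. The third is saturated carbon: a methylene group on C4, then a ring carbon bearing a methyl group and a methylthio group, which is bonded to C8. C8 carries a methyl group of its own, and C4 carries a hydrogen.

The products are `CS[C@@]1(C)C[CH:4]=[CH:9][N:5]=[C:8]1C` and `[N:1]#[N:2]`. The nitrogen bridge leaves the cage as dinitrogen, and a single six-membered ring stays behind. Two bonds must break for that: C8-N2 and N1-C4. The other bonds shift to match. C8-N5 rises to a double bond, C4-C9 rises to a double bond, C9-N5 drops to a single bond, and N2-N1 ends up as the triple bond of dinitrogen.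

That leaves three things to settle for anyone planning to handle this compound. How high is the climb? Where on the path does the transition state lie? And do C8-N2 and N1-C4 break together, or one after the other?

Two conventions come in here. What follows is electronic energy at B3LYP-D3(BJ)/def2-SVP in the gas phase wherever nothing else is named, with each barrier counted from the minimum at the reactant end of the path. In the same way, by bond order is meant the Wiberg bond order in the IAO basis.

The bonds to watch are the two that hold the nitrogen bridge on the cage, so the first place to look at them is close to the reactant end. At 4% of the stretch of the path in which the bonds change the electronic energy at B3LYP-D3(BJ)/def2-SVP in the gas phase is 1.7 kcal/mol above the minimum at the reactant end of the path, with C8-N2 at 1.62 Å (bond order 0.82), N1-C4 at 1.59 Å (0.85).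

Next comes the top of the climb. The transition state comes at 24% of the stretch of the path in which the bonds change. The calculation places the transition state at a barrier of 5.7 kcal/mol in electronic energy above the minimum at the reactant end of the path at B3LYP-D3(BJ)/def2-SVP in the gas phase. Right beside it stands a barrier of 8.9 kcal/mol in electronic energy above the minimum at the reactant end of the path at ωB97M-V/def2-TZVP//B3LYP-D3(BJ)/def2-SVP in the gas phase. Judged by how far the bond changes have come, the transition state is early. At that same point, C8-N2 and N1-C4 are about equally far along at the transition state.

Now the question of sequence for the two bonds that break. Along the path C8-N2 and N1-C4 change together. C8-N2 reaches half of its change at 33% of the stretch of the path in which the bonds change, and N1-C4 reaches half of its change at 34% of that stretch.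

What remains is the product end of the stretch, where the same two carbon-nitrogen contacts show how the nitrogen molecule stands toward the ring it has left. At 99% of the stretch of the path in which the bonds change the electronic energy at B3LYP-D3(BJ)/def2-SVP in the gas phase is 26.2 kcal/mol below the minimum at the reactant end of the path, with C8-N2 at 2.44 Å (bond order 0.05), N1-C4 at 2.56 Å (0.05).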